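The forecaster had the drawn structures, the list of bonds that change and the question, and it had no number from the calculation. The step as drawn is `c1cc(/[CH:5]=[C:9](\[CH2:2])c2nc3c(s2)cccc3)cc(c1)O.O=C([CH:1]=[CH2:3])OC>>COC(=O)[CH:1][CH2:3][CH2:2]/[C:9](c1sc2c(n1)cccc2)=[CH:5]\c1cc(ccc1)O`. The drawing shows an attack of a carbon radical on an alkene that carries an acceptor group. Reading the drawing as a chemist would, the radical is drawn on C2, the methylene carbon on C9. C9 carries the benzothiazole ring and is double-bonded to C5, which bears the hydroxyphenyl ring. In the methyl acrylate, C3 is the terminal carbon of the double bond and C1 bears the ester group. One bond forms, C2-C3, and C3-C1 drops to a single bond. In the product the radical is drawn on C1.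

The forecaster reasoned that the radical would be spread over C2, C9 and C5 and on into the hydroxyphenyl ring. It reasoned that attack through C2 should give up that spread and leave the new radical with only the ester group for help. The forecaster thought the new sigma bond should make the step exothermic, but only modestly. It expected a later transition state than for a simple alkyl radical. The forecaster judged that the benzothiazole ring would make the radical less nucleophilic, so polar help from the acrylate should be limited. It concluded that this radical should face a harder climb than simple benzylic or allylic radicals. The forecaster also argued that the large ring system should bind methyl acrylate through dispersion and weak contacts in the gas phase. It reasoned that part of that binding should be lost at the transition state, and that this loss should add to the barrier. For the forming bond, the forecaster assumed a length in the usual range for radical additions. It expected the later character to pull C2-C3 toward the short side of that range.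

For what comes next, barriers count from the complex of the two partners, as gas-phase electronic energy. The neural network potential OrbMol v2 produced geometries and energies.

The climb for this addition comes out as a barrier of 12.0 kcal/mol. The blind guess of 15.0 kcal/mol for the barrier lies 3.0 kcal/mol over the calculated value. Across the whole step the computation returns a reaction energy of -14.0 kcal/mol from the first minimum to the last. The barrier starts from a single conformer and arrangement of the partners, and a lower one may exist.

Now the geometry, beginning on the acrylate side, where the optimised structures have C3-C1 measuring 1.32 Å at the path's start, C3-C1 measuring 1.37 Å at the saddle and C3-C1 measuring 1.48 Å at the path's product end. In the substrate, the link to the methylene carbon shows C9-C2 at 1.37 Å at the reactant end of the path, C9-C2 measuring 1.43 Å in the transition state and C9-C2 measuring 1.50 Å in the path's last minimum. Its neighbour on the far side of C9 shows C5-C9 measuring 1.41 Å in the path's first minimum, C5-C9 measuring 1.36 Å in the transition state and C5-C9 measuring 1.34 Å at the path's end. The new bond itself has C2-C3 of length 1.55 Å at the product end and C2-C3 measuring 2.15 Å in the transition structure. The forecast of 2.22 Å for C2-C3 is 0.07 Å longer than the calculated value. The potential stands in for ωB97M-V/def2-TZVPD.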